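`CCC(=O)[C:4]1=[C:8](c2ccccc2)[CH2:7][C:1](=[O:5])[CH2:3]1>>CCC(=O)[C:4]([C:8](c1ccccc1)=[CH2:7])=[CH2:3].[C-:1]#[O+:5]`

`c1ccc([C:8]2=[C:4](c3ncco3)[CH2:3][C:1](=[O:5])[CH2:7]2)cc1>>[O+:5]#[C-:1].c1ccc([C:8](=[CH2:7])[C:4](c2ncco2)=[CH2:3])cc1`

As drawn, from left to right, either reaction is a cheletropic loss of carbon monoxide from a cyclic ketone to a diene.

Both the propanoyl member and the oxazol-2-yl member start from a five-membered cyclic ketone with one carbon-carbon double bond in the ring and a phenyl group on that double bond. The ketone carbon is C1, double-bonded to O5 and flanked by the methylene carbons C3 and C7. C3 is joined to C4 and C7 to C8, and the ring double bond lies between C4 and C8, with the phenyl group on C8. In both members the C7-C1 and C3-C1 bonds break. C1 departs with O5 as carbon monoxide, in which the C1-O5 bond is triple. In the carbon chain left behind, C7-C8 rises to a double bond, C4-C3 rises to a double bond, and C8-C4 drops to a single bond. Each member gives carbon monoxide and a diene whose two inner carbons, C4 and C8, carry the changed group and the phenyl group.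

The one group that is changed stands on C4. In the propanoyl member it is a propanoyl group, bonded through its carbonyl carbon. In the oxazol-2-yl member it is a five-membered ring, bonded through the carbon between its oxygen and its nitrogen. C4 belongs to two bonds that change order, C4-C3 and C8-C4, and it is next to C3, which loses its bond to C1. No bond within the changed group forms or breaks.

The level B3LYP-D3(BJ)/def2-SVP and the gas phase apply to every barrier here; at 1.0 kcal/mol or less a gap counts as too close to call; the two barriers have the same kind of zero: the reactant at its lowest located minimum; one set of geometries, from B3LYP-D3(BJ)/def2-SVP, serves both kinds of energy, and the harmonic frequencies come from there too; the zero-point-corrected energy is the electronic energy plus the zero-point energy of the harmonic vibrations.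

The barriers in electronic energy are 53.5 kcal/mol for the propanoyl member and 56.8 kcal/mol for the oxazol-2-yl member; between the two lies a gap of 3.3 kcal/mol, the propanoyl member being the lower.

In the zero-point-corrected energy one finds a barrier of 51.3 kcal/mol for the propanoyl member and of 54.3 kcal/mol for the oxazol-2-yl member; the propanoyl member's is the lower by 3.0 kcal/mol.

The change from electronic energy to the zero-point-corrected energy moves the propanoyl member's barrier by -2.2 kcal/mol and the oxazol-2-yl member's by -2.5 kcal/mol: the gap (the oxazol-2-yl member's barrier less the propanoyl member's) goes from +3.3 kcal/mol to +3.0 kcal/mol and so moves by 0.3 kcal/mol.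

Taking the counted pairs of the class together, 320 pairs of 264 reactions, barriers move by 2.6 kcal/mol in the median, gaps by 0.1 kcal/mol, each taken without its sign; in eight of ten pairs the gap moves by 0.2 kcal/mol at most; the order that is called in electronic energy, in 131 pairs, stands in the zero-point-corrected energy in 125, is turned round in none and is too close to call in 6; this pair is one of those counted.

If a further pair of this class is in question, what the gap is in electronic energy serves as the estimate in the zero-point-corrected energy, and eight of ten stay within 0.2 kcal/mol of that; a barrier by itself moves by 2.6 kcal/mol in the median, at least twice as far as a gap (0.1 kcal/mol); these numbers are on the change of the kind of energy alone, not on how true the harmonic treatment is.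

This pair's own move of the gap, 0.3 kcal/mol, lies beyond the 0.2 kcal/mol that covers eight cases of ten; the propanoyl member has the lower barrier in electronic energy and in the zero-point-corrected energy alike: the order holds.

How often such an estimate holds was counted on some computed cases of the class; for further cases it may hold less often.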